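Three bonds have to be made or broken in `C[S@@:3](=[O:4])[S:9][CH2:6]c1ccccc1F>>C[S:3][OH:4].Fc1ccccc1[CH:6]=[S:9]`: H6-O4 forms, while H6-C6 and S9-S3 break. As drawn, from left to right, this step is a syn elimination of a thiosulfinate over five centres, giving a thiocarbonyl compound and a sulfenic acid. The reactant is a chain of atoms with a methyl group at one end and a fluorinated benzene ring at the other. S3 carries that methyl group, a double bond to O4 and a single bond to S9, and it is drawn with a defined configuration. S9 is the divalent sulfur that links S3 to C6. C6 is a methylene carbon: it bears H6, a second hydrogen and the benzene ring, whose fluorine stands on the ring carbon next to the one joined to C6. At the saddle point the reacting atoms H6, O4, S3, S9 and C6 form a ring of five atoms. In the sulfenic acid `C[S:3][OH:4]`, S3-O4 drops to a single bond and O4 now bears the former H6. In the thiocarbonyl compound `Fc1ccccc1[CH:6]=[S:9]`, C6-S9 rises to a double bond and C6 now bears one hydrogen. Counted from the reactant at its lowest located minimum: electronic energies, gas phase, geometries from B3LYP-D3(BJ)/def2-SVP throughout. This step's barrier is 14.1 kcal/mol at B3LYP-D3(BJ)/def2-SVP and 25.9 kcal/mol at ωB97M-V/def2-TZVP: it moves by +11.8 kcal/mol. The moves of 96 steps computed alike in its class have the median +10.6 kcal/mol; eight of ten are found in the span from +9.5 kcal/mol to +11.8 kcal/mol: this step lies at the upper edge of that span. What carries over to a next step computed alike is the barrier at B3LYP-D3(BJ)/def2-SVP plus the class's median, with an allowance of 1.2 kcal/mol, as an estimate of the barrier at ωB97M-V/def2-TZVP: the sum lay that near in eight of ten or more of the steps counted. Left as they are, this step's two barriers are 11.8 kcal/mol apart; the sum with the median is 24.7 kcal/mol, 1.2 kcal/mol the distance left: within the allowance. This step is itself among the 96 steps counted.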